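Start with what hangs on the ring of `CO[C:3]1=[N:8][C@@H:7](Cl)[CH2:4]1`. C3 carries a methoxy group and is double-bonded to N8, which makes this a cyclic imine with the oxygen on the imine carbon. N8 carries nothing beyond its two ring neighbours. C7 carries a chlorine and one hydrogen, and it is the single stereocentre of the molecule. C4 is a plain methylene carbon with two hydrogens, lying between C3 and C7. The ring has four atoms: C3, N8, C7 and C4. The methoxy group and the chlorine thus stand on the two carbons flanking N8.

The step as drawn is `CO[C:3]1=[N:8][C@@H:7](Cl)[CH2:4]1>>CO[C:3](/[N:8]=[CH:7]/Cl)=[CH2:4]`. As drawn, from left to right, this step is a four-electron ring opening of a 1-azetine.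

All the bond changes lie in the ring, and the methoxy group and the chlorine stay on their carbons. C4-C7 breaks: this is the link between the methylene carbon and the chlorine-bearing carbon, and it is the one bond lost. C4-C3 rises to a double bond. N8-C7 rises to a double bond. C3-N8 drops to a single bond. No bond forms between atoms that were unbonded in the reactant.

What is new in `[CH2:4]=[C:3](/[N:8]=[CH:7]/Cl)OC` is an open chain with two double bonds, joined through N8. C3 now bears the methoxy group, N8 and the methylene end C4. C7 now bears chlorine and hydrogen, with chlorine and C3 drawn trans across its double bond to N8, and the stereocentre of the reactant is gone.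

Barriers from the reactant at its lowest located minimum, in electronic energy, in the gas phase, on geometries optimised at B3LYP-D3(BJ)/def2-SVP. -0.3 kcal/mol: by so much this step's barrier moves from B3LYP-D3(BJ)/def2-SVP, 31.7 kcal/mol, to B3LYP-D3(BJ)/def2-TZVP, 31.4 kcal/mol. Of its class 328 steps are computed alike: for them that move has a median of -1.3 kcal/mol, and eight of ten lie between -1.7 kcal/mol and -0.7 kcal/mol: this step lies over the upper end of that span. The barrier at B3LYP-D3(BJ)/def2-SVP with the class's median added came within 0.6 kcal/mol of the barrier at B3LYP-D3(BJ)/def2-TZVP in eight of ten or more of these steps: allow for as much on a next step of the class. For this step the sum is 30.4 kcal/mol and the barrier at B3LYP-D3(BJ)/def2-TZVP 31.4 kcal/mol: 1.0 kcal/mol apart, outside the allowance.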